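What sits on the reacting atoms? The step as drawn is `C[C:9](C)=[N+:5]=[N-:3].C/[CH:7]=[CH:1]/C=O>>C[C:9]1(C)[N:5]=[N:3][C@@H:7](C)[C@@H:1]1C=O`. C9 of the diazo compound bears two methyl groups and no hydrogen, and a double bond joins it to N5, which carries the positive formal charge; N3, the terminal nitrogen, carries the negative one. The other molecule is an unsaturated aldehyde: C7 bears a methyl group and one hydrogen, C1 bears the aldehyde group and one hydrogen, and C1-C7 is the double bond between them.

As drawn, from left to right, this step is a 1,3-dipolar cycloaddition of a diazo compound to an alkene.

What stands on the product side? There is one molecule, with no formal charges, built on a five-membered ring of C9, N5, N3, C7 and C1, in which a double bond joins the two nitrogens.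

Which bonds are new, and which are gone? Two bonds form: C9-C1 and N3-C7. Neither molecule loses an atom. C9-N5 drops to a single bond, and C1-C7 drops to a single bond.

Which groups become neighbours? The carbon with the two methyl groups is now bonded to the carbon with the aldehyde group, and N3 is bonded to the carbon with the single methyl group.

Only the level of the energy changes: the geometries are those of B3LYP-D3(BJ)/def2-SVP; the energies are electronic, in the gas phase; each reaction energy is taken between the separate, relaxed molecules of the two sides.

At B3LYP/def2-SVP this step's reaction energy is -22.9 kcal/mol; at B3LYP-D3(BJ)/def2-SVP it is -31.6 kcal/mol: the reaction energy shifts by -8.7 kcal/mol.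

Within the class, over 719 counted steps, the median shift is -7.8 kcal/mol and eight of ten fall between -9.7 kcal/mol and -6.3 kcal/mol; this step, one of those counted, lies inside that span.

Given a further step of the class, take 7.8 kcal/mol off its reaction energy at B3LYP/def2-SVP to estimate the one at B3LYP-D3(BJ)/def2-SVP, allowing 1.9 kcal/mol (how far the span above reaches from its median); that margin is on the change of level alone.

For this step the rule yields -22.9 kcal/mol less 7.8 kcal/mol, that is -30.7 kcal/mol, against -31.6 kcal/mol at B3LYP-D3(BJ)/def2-SVP, a gap of 0.9 kcal/mol, inside the margin. This step's reaction energy is better taken from ωB97M-V/def2-TZVP, which on the same geometries gives -39.2 kcal/mol.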